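The bonds to be made and broken in `C[N+:3](C)([O-:6])[CH2:9][CH2:8]C(F)(F)C(F)(F)F>>C[N:3](C)[OH:6].FC(F)(F)C(F)(F)[CH:8]=[CH2:9]` are these: H8-O6 forms, H8-C8 breaks, C9-N3 breaks, and C8-C9 rises to a double bond.

Where do these atoms stand in the reactant? In `C[N+:3](C)([O-:6])[CH2:9][CH2:8]C(F)(F)C(F)(F)F`, N3 carries the formal positive charge and four substituents: two methyl groups, O6 and C9. O6 carries the formal negative charge and is bound to N3 alone. C9 is a methylene joined to N3 and C8. C8 is also a methylene, and it holds H8 and the pentafluoroethyl group.

What links the oxygen to the hydrogen it has to take up? The drawn chain runs O6, N3, C9, C8, H8, and the reactant has no bond between the two ends of that chain. H8 passes from C8 to O6 within the one molecule, and no second reagent appears in the drawing.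

Where do the atoms end up? `C[N:3](C)[OH:6]` has the former H8 on O6, and N3 there is a neutral nitrogen with its two methyl groups and O6. `FC(F)(F)C(F)(F)[CH:8]=[CH2:9]` has C8 and C9 joined by the double bond, with C9 as the terminal methylene and the pentafluoroethyl group on C8. Both products are drawn without formal charges: the pair of charges on N3 and O6 in the reactant has gone.

What stays untouched? The nitrogen-oxygen bond is present on both sides of the arrow, and so are the two methyl groups on N3. The five fluorines and both carbons of the pentafluoroethyl group stay as drawn. One molecule enters, and two leave.

How high is the pass between these structures? No structure was relaxed in a solvent: each number there rests on single points at the gas-phase geometries and is set against the gas phase; energies are electronic, at B3LYP-D3(BJ)/def2-SVP, the barrier counted from the minimum at the reactant end of the path; 0.5 kcal/mol or less counts as about the same. The calculation finds a barrier of 12.6 kcal/mol in the gas phase.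

In the conductor-like model acetonitrile raises the barrier by 3.4 kcal/mol and toluene raises it by 1.9 kcal/mol. In SMD acetonitrile raises the barrier by 2.1 kcal/mol and toluene raises it by 0.7 kcal/mol. Between the conductor-like model and SMD the barrier differs most for acetonitrile: by 1.3 kcal/mol, SMD's being the lower.

The charges are IAO charges. The named atoms as drawn are N3, O6, C9, C8 and H8, and at them H8-O6 forms, H8-C8 and C9-N3 break, and C8-C9 rises to a double bond. The named atoms bear 0.13 e less charge, whatever its sign, at the transition state than at the reactant end of the path. Of every 100 steps computed alike whose named atoms bear over 0.10 e less charge, signs aside, at the transition state, acetonitrile in the conductor-like model lowers the barrier in 31, leaves it about the same in 36 and raises it in 33: this step is one of the 33 with the higher barrier; in SMD acetonitrile raises this step's barrier.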